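Student: What is the barrier of this step, and how many different numbers can that one word stand for?

Tutor: Start with what the drawn structures show. In `CC/[CH:8]=[N+:6](/C)[O-:2]`, C8 carries an ethyl group and one hydrogen and is doubly bonded to N6, which carries a methyl group and O2. In `c1cncc([C:9]#[CH:3])c1`, C9 carries a pyridine ring and C3 carries a hydrogen, and a triple bond joins the two carbons. The whole step is `CC/[CH:8]=[N+:6](/C)[O-:2].c1cncc([C:9]#[CH:3])c1>>CC[C@@H:8]1[N:6](C)[O:2][C:9](c2cccnc2)=[CH:3]1`.

As drawn, from left to right, this step is a 1,3-dipolar cycloaddition of a nitrone to an alkyne.

C8-C3 and O2-C9 are the two bonds that form, and they close a ring of five atoms. C8-N6 drops to a single bond.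

What could one say before any calculation? The forecaster reasoned that the pyridine ring would lower the empty orbital of the alkyne and help the barrier a little. The ethyl group on C8 was thought to add a small cost at the forming C8-C3 bond. The forecaster judged that bending the linear alkyne and losing the conjugation of the nitrone would make up the main cost. The forecaster concluded that the barrier should sit a little below that of a plain alkyl alkyne. For the reaction energy, the forecaster reasoned that trading the triple bond and the nitrone double bond for two new sigma bonds and a ring double bond should be strongly exothermic. It expected the weak nitrogen-oxygen bond in the product to keep that figure in check.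

Now for the energies. From here on, what follows is electronic energy at ωB97M-V/def2-TZVP on geometries from B3LYP-D3(BJ)/def2-SVP in the gas phase, with each barrier counted from the separated molecules, wherever nothing else is named. The calculation gives a barrier of 12.6 kcal/mol at ωB97M-V/def2-TZVP//B3LYP-D3(BJ)/def2-SVP in the gas phase, in electronic energy, above the separated molecules. The blind forecast of 13.0 kcal/mol for the barrier in electronic energy above the separated molecules at ωB97M-V/def2-TZVP//B3LYP-D3(BJ)/def2-SVP in the gas phase turned out 0.4 kcal/mol too high, which counts as a hit.

That is one number for your question, so let us vary the level. On the geometries optimised at B3LYP-D3(BJ)/def2-SVP, the saddle point's and those of the minima on both sides, the barrier in electronic energy above the separated molecules in the gas phase comes to 7.6 kcal/mol at B3LYP-D3(BJ)/def2-SVP, 12.4 kcal/mol at B3LYP-D3(BJ)/def2-TZVP, 14.2 kcal/mol at M06-2X/def2-TZVP, 10.4 kcal/mol at ωB97X-D/def2-SVP and 12.6 kcal/mol at ωB97M-V/def2-TZVP. Take the basis set on its own: set against B3LYP-D3(BJ)/def2-SVP, B3LYP-D3(BJ)/def2-TZVP//B3LYP-D3(BJ)/def2-SVP raises the barrier, counted from the separated molecules, by 4.8 kcal/mol; both barriers are in electronic energy in the gas phase. With the functional changed and the basis kept, set against B3LYP-D3(BJ)/def2-SVP, ωB97X-D/def2-SVP//B3LYP-D3(BJ)/def2-SVP raises the barrier, counted from the separated molecules, by 2.8 kcal/mol; both barriers are in electronic energy in the gas phase. With both changed, set against B3LYP-D3(BJ)/def2-SVP, M06-2X/def2-TZVP//B3LYP-D3(BJ)/def2-SVP raises the barrier, counted from the separated molecules, by 6.6 kcal/mol; both barriers are in electronic energy in the gas phase.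

Solvent comes last, through four continuum models. The opening pair gives this: at B3LYP-D3(BJ)/def2-SVP, in electronic energy, a conductor-like polarizable continuum model of acetonitrile in place of the gas phase raises the barrier, counted from the separated molecules, by 3.7 kcal/mol; likewise, at B3LYP-D3(BJ)/def2-SVP, in electronic energy, the SMD (solvation model based on density) continuum model of acetonitrile in place of the gas phase raises the barrier, counted from the separated molecules, by 3.0 kcal/mol. The remaining pair makes the same comparison: at B3LYP-D3(BJ)/def2-SVP, in electronic energy, a conductor-like polarizable continuum model of toluene in place of the gas phase raises the barrier, counted from the separated molecules, by 2.1 kcal/mol; likewise, at B3LYP-D3(BJ)/def2-SVP, in electronic energy, the SMD (solvation model based on density) continuum model of toluene in place of the gas phase raises the barrier, counted from the separated molecules, by 1.9 kcal/mol.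

The path ends in the ring of `CC[C@H]1C=C(c2cccnc2)ON1C`. The step has a -44.8 kcal/mol reaction energy at ωB97M-V/def2-TZVP//B3LYP-D3(BJ)/def2-SVP in the gas phase, in electronic energy, between the minima at the two ends of the path. It also has a -41.7 kcal/mol reaction energy at B3LYP-D3(BJ)/def2-SVP in the gas phase, in electronic energy, between the minima at the two ends of the path. The calculation adds a -51.0 kcal/mol reaction energy at ωB97M-V/def2-TZVP//B3LYP-D3(BJ)/def2-SVP in the gas phase, in electronic energy, between the separate, relaxed molecules of the two sides. The blind forecast of -40.0 kcal/mol for the reaction energy in electronic energy between the separate, relaxed molecules of the two sides at ωB97M-V/def2-TZVP//B3LYP-D3(BJ)/def2-SVP in the gas phase turned out 11.0 kcal/mol too high.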